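Which bonds have to be made and broken in `[CH:4]#[N+:1][CH2-:7].CO/[CH:5]=[CH:3]/C>>CO[C@H:5]1[CH:4]=[N:1][CH2:7][C@@H:3]1C`?

The step drawn here, read from left to right, is a 1,3-dipolar cycloaddition of a nitrile ylide to an alkene. C4-C5 and C7-C3 are the two bonds that form. No bond breaks: C5-C3 drops to a single bond, and the triple bond at N1 becomes a double bond. In one reactant, C4 carries one hydrogen and is triply bonded to N1, which bears the formal positive charge, and N1 is joined to C7, a methylene carbon with the formal negative charge. The other reactant is drawn trans, with a methoxy group on C5, a methyl group on C3 and one hydrogen on each. The product is a neutral five-membered ring of C5, C4, N1, C7 and C3, with C5 and C3 as its two stereocentres.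

All barriers rest on electronic energies from B3LYP-D3(BJ)/def2-SVP; the zero of every barrier is the separated molecules; a solvent model enters by single points alone, on the geometries optimised in the gas phase. This step has a barrier of 10.2 kcal/mol in the gas phase and one of 11.3 kcal/mol in a conductor-like polarizable continuum model of toluene: the change of medium shifts the barrier by +1.1 kcal/mol. Taking the 166 counted steps of the class together, eight of ten shifts lie from +0.5 kcal/mol to +1.5 kcal/mol, around a median of +1.0 kcal/mol; this step, itself counted, lies within that span. Where a further step of this class comes in, the barrier in the gas phase plus 1.0 kcal/mol serves as the estimate of the one in the conductor-like model of toluene, in most cases within 0.5 kcal/mol, the span's greatest distance from the median; such a margin leaves the continuum model's own error aside. This step's barrier by the rule is 10.2 kcal/mol plus 1.0 kcal/mol, which is 11.2 kcal/mol; the barrier computed in the conductor-like model of toluene is 11.3 kcal/mol, a distance of 0.1 kcal/mol, inside the margin; with nothing added the gap would be 1.1 kcal/mol.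

How often such an estimate holds was counted on some computed cases of the class; for further cases it may hold less often.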